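`CCC[CH:2]=[O+:4][BH-:8](C)C`

The bond H8-C2 has to be made and the bond B8-H8 has to be broken in the reaction `CCC[CH:2]=[O+:4][BH-:8](C)C>>CCC[CH2:2][O:4][B:8](C)C`. As drawn, from left to right, this step is a hydride shift from boron to carbon in the Lewis adduct of a borane and a carbonyl compound. On the left, C2 carries a propyl chain and one hydrogen and is joined to O4 by a double bond. O4 bears a formal positive charge and is bound to B8. B8 bears a formal negative charge and holds two methyl groups and H8, four bonds in all. On the right, the formal charges are gone: C2 carries two hydrogens, one of them the former H8, O4 has one single bond to C2 and one to B8, and B8 has three bonds, to O4 and to the two methyl groups. The drawing adds a further change: C2-O4 drops to a single bond. B8-O4 is drawn single on both sides. B8 and C2 are both bonded to O4, so H8 moves between two atoms that share one neighbour. The propyl chain and the two methyl groups stay in place on both sides of the arrow, so the drawing confines all change to C2, O4, B8 and H8.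

The drawing leaves three matters open: the height of the barrier, the place of the transition state along the path, and the energy between the two ends of the path. Barriers are counted from the minimum at the reactant end of the path; unless something else is named they are given in electronic energy, in the gas phase, at B3LYP-D3(BJ)/def2-SVP. Charges are IAO charges and bond orders are Wiberg bond orders in the IAO basis.

H8 is the atom to follow: on the left it is bound to B8 alone, and its distance to C2 is the measure of the new bond. At 2% of the stretch of the path in which the bonds change the electronic energy at B3LYP-D3(BJ)/def2-SVP in the gas phase is 11.6 kcal/mol above the minimum at the reactant end of the path, with H8-C2 at 2.12 Å (bond order 0.04), B8-H8 at 1.23 Å (0.88). Where does the transition state lie? The transition state comes at 18% of the stretch of the path in which the bonds change. How high is that transition state? The calculation gives a 12.1 kcal/mol barrier in electronic energy above the minimum at the reactant end of the path at B3LYP-D3(BJ)/def2-SVP in the gas phase and an 11.6 kcal/mol barrier in electronic energy above the minimum at the reactant end of the path at ωB97M-V/def2-TZVP//B3LYP-D3(BJ)/def2-SVP in the gas phase. How far have the bond changes come at that transition state? Judged by how far the bond changes have come at the transition state, 12% on average (under 40% early, over 60% late), the transition state is early; the per cent of the stretch says where it lies on the way, which is another measure. Along the path the bonds change in one stage. H8-C2 and B8-H8 are again the bonds to read. At 26% of the stretch of the path in which the bonds change the electronic energy at B3LYP-D3(BJ)/def2-SVP in the gas phase is 11.7 kcal/mol above the minimum at the reactant end of the path, with H8-C2 at 1.84 Å (bond order 0.14), B8-H8 at 1.27 Å (0.74). The point at 26% of that stretch is not the path's end: its energy stands 56.1 kcal/mol above the minimum at the product end of the path. The calculation puts the two ends of the path at a -44.4 kcal/mol reaction energy in electronic energy between the minima at the two ends of the path at B3LYP-D3(BJ)/def2-SVP in the gas phase.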